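The forecaster could see the structures and the bonds that change, and it could see no number of the calculation. The reaction in front of it was `COC(=O)[C:5]1=[CH:1]C[CH:2]=[CH:4]1.FC(F)C[CH:6]=[O:8]>>COC(=O)[C:5]1=[CH:4][C@H:2]2C[C@@H:1]1[C@H:6](CC(F)F)[O:8]2`. As drawn, from left to right, this step is a hetero-Diels-Alder reaction of a diene with a heterodienophile. Partner A is `COC(=O)[C:5]1=[CH:1]C[CH:2]=[CH:4]1`, which bears C1, C2, C4 and C5, and partner B is `[O:8]=[CH:6]CC(F)F`, which bears C6 and O8. The ester group sits on C5, and a methylene carbon joins C1 to C2 in the five-membered ring of partner A. Partner B carries two fluorines on the carbon next but one to C6. Two bonds form: C1-C6 and C2-O8. C5-C4 rises to a double bond. C1-C5 drops to a single bond, C4-C2 drops to a single bond, and C6-O8 drops to a single bond.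

What can be said from these drawings alone about the height of the barrier? The forecaster reasoned that a carbonyl group should be a poor partner for a cyclopentadiene unless activated. The ester on partner A should dampen the donation of the diene. The two fluorines should activate the aldehyde only mildly. No Lewis acid or solvent should assist the step. The forecaster concluded that the electronic match should be weak. The forecaster inferred its barrier from that weak match.

What about the two new contacts? The forecaster reasoned that C6 should be the electrophilic end of the carbonyl. The polarization of the diene should be felt at the terminus C1 nearest C5. The forecaster expected C1-C6 to be the shorter contact for that reason. The forecaster expected C2-O8 to be longer and less developed, since oxygen termini were thought to form the weaker partial bond. And the look of the saddle point? The forecaster judged that it should be central, about midway along the path.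

Now each of these has to be checked. How many barriers does the path have? The path runs in one stage. Its transition state is exo, and the reacting atoms form a ring of six atoms.

How far apart do the reacting ends stand there? The optimised structure has a C1-C6 distance of 1.95 Å at the transition state. The forecast of 2.05 Å for C1-C6 is 0.10 Å longer than the calculated value and counts as a hit. The oxygen end needs its own check, and the same structure has a C2-O8 distance of 2.15 Å. The forecast of 2.40 Å for C2-O8 is 0.25 Å longer than the calculated value. What scale do these distances have? For comparison, the finished ring has a C1-C6 distance of 1.56 Å at the product end of the path and a C2-O8 distance of 1.45 Å.

A distance is still a poor gauge of bonding, and a sceptic wants a direct one. The bond orders are of Wiberg's kind, in the IAO basis and the charges are IAO charges, at B3LYP-D3(BJ)/def2-SVP. Among the new bonds the calculation has C1-C6 with a bond order of 0.50 at the transition state and C2-O8 with a bond order of 0.30. The old framework of the ring has C5-C4 with a bond order of 1.40, C1-C5 with a bond order of 1.29 and C4-C2 with a bond order of 1.44. The carbonyl shows C6-O8 with a bond order of 1.41. What share of the whole change do the new bonds stand at? C1-C6 stands at 52% of its change in bond order, and C2-O8 stands at 33% of its change in bond order. The two forming bonds have made 42% of their change in bond order on average. The blind forecast that the transition state would be central holds: the saddle point is central.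

Has charge crossed between the two molecules by this point? Partner A has given up 0.25 e of charge at the transition state, and partner B has taken up 0.25 e of charge at the transition state.

That leaves the energies, and they need a stated convention. Here the level is M06-2X/def2-TZVP//B3LYP-D3(BJ)/def2-SVP in the gas phase, energies are told in electronic energy and a barrier is measured from the separated molecules, save where something else is named. Where do the two ends of the path lie relative to each other? The calculation arrives at a reaction energy of -13.2 kcal/mol in electronic energy between the separate, relaxed molecules of the two sides at M06-2X/def2-TZVP//B3LYP-D3(BJ)/def2-SVP in the gas phase. Where does the energy go at the saddle point? The 21.1 kcal/mol of electronic energy to distort partner A, the 16.6 kcal/mol of electronic energy to distort partner B and the electronic interaction energy of -21.0 kcal/mol between them add up to the barrier of 16.7 kcal/mol in electronic energy above the separated molecules at B3LYP-D3(BJ)/def2-SVP in the gas phase. One figure is still missing, the height of the climb under the stated convention. The computed answer is a barrier of 21.6 kcal/mol in electronic energy above the separated molecules at M06-2X/def2-TZVP//B3LYP-D3(BJ)/def2-SVP in the gas phase. The blind forecast of 25.0 kcal/mol for the barrier in electronic energy above the separated molecules at M06-2X/def2-TZVP//B3LYP-D3(BJ)/def2-SVP in the gas phase lies 3.4 kcal/mol over the calculated value.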